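`O=c1o[cH:4][cH:6][cH:5][cH:9]1.COC(OC)[CH:7]=[CH2:3]>>COC(OC)[C@H:7]1[C@@H:9]2C(=O)O[C@@H:4]([CH:6]=[CH:5]2)[CH2:3]1`

`O=c1o[cH:4][cH:6][cH:5][cH:9]1.C1CC1[CH:7]=[CH2:3]>>O=C1O[C@@H:4]2[CH:6]=[CH:5][C@H:9]1[C@@H:7](C1CC1)[CH2:3]2`

The pair shown is made of two reactions of a single class: from left to right as drawn, a Diels-Alder reaction of a 2-pyrone with an alkene each time.

The dimethoxymethyl member and the cyclopropyl member start from the same pyrone, a six-membered ring holding one ring oxygen and a carbonyl group, and each has a terminal alkene as the second molecule on the left-hand side. In the pyrone, C4 is the ring carbon bonded to the ring oxygen, and C9 is the ring carbon bonded to the carbonyl carbon. The alkene runs from C7 to C3, with C3 as the methylene end. The right-hand side is one molecule each time, with the ester group bridging a six-membered carbon ring. That molecule has two bonds the left-hand side lacks, C9-C7 and C4-C3. Nothing is gone outright: C7-C3, C9-C5 and C6-C4 each drop to a single bond, and C5-C6 rises to a double bond. The changed group is the one on C7: a dimethoxymethyl group in the dimethoxymethyl member, a cyclopropyl ring in the cyclopropyl member. On the left-hand side it sits on the alkene carbon C7, one of the atoms whose bonds change. On the right-hand side it stays on C7, a ring carbon bonded to C9 and C3.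

One definition serves both members: right-hand side less left-hand side, taken between the separate, relaxed molecules of the two sides; the reaction energies compared are electronic ones, for the gas phase; the same structures, those optimised at B3LYP-D3(BJ)/def2-SVP, are used at both levels; lower means more negative or less positive, and a lower member is named only where the two differ by more than 1.0 kcal/mol. At B3LYP-D3(BJ)/def2-SVP the reaction energy of the dimethoxymethyl member is -27.3 kcal/mol and that of the cyclopropyl member -25.6 kcal/mol; the difference comes to 1.7 kcal/mol, and the lower value belongs to the dimethoxymethyl member. The dimethoxymethyl member has a reaction energy of -31.0 kcal/mol at ωB97M-V/def2-TZVP, the cyclopropyl member one of -30.7 kcal/mol: a difference of 0.3 kcal/mol, too close to call. Run the cyclopropyl member's reaction forwards and the dimethoxymethyl member's backwards, on paper: the energy of that exchange is the cyclopropyl member's reaction energy less the dimethoxymethyl member's. As the level changes, the dimethoxymethyl member's reaction energy shifts by -3.7 kcal/mol, the cyclopropyl member's by -5.1 kcal/mol; that takes the difference from +1.7 kcal/mol to +0.3 kcal/mol: a change of 1.4 kcal/mol. Within the class (178 counted pairs from 125 reactions), this change of level shifts a reaction energy by 5.2 kcal/mol and the difference within a pair by 0.6 kcal/mol, median sizes; in eight pairs out of ten the difference changes by at most 1.3 kcal/mol; of 124 pairs with a lower member at B3LYP-D3(BJ)/def2-SVP, that member is still the lower at ωB97M-V/def2-TZVP in 101, the other one in none, and the call is too close in 23; this pair is part of that count. If a further pair from the class is to be judged, take the difference as it stands at B3LYP-D3(BJ)/def2-SVP and use that value at ωB97M-V/def2-TZVP: eight pairs out of ten stay within 1.3 kcal/mol; in 101 of the 124 ranked pairs the lower member stays the same; for a single reaction energy the median shift is 5.2 kcal/mol, two times the difference's 0.6 kcal/mol or more; the 1.3 kcal/mol reflects how the differences scatter, not how accurate either level is. The rule, applied to this pair, misses by 1.4 kcal/mol, outside the 1.3 kcal/mol allowed; at B3LYP-D3(BJ)/def2-SVP the lower reaction energy belongs to the dimethoxymethyl member; at ωB97M-V/def2-TZVP the call is too close.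

How often such an estimate holds was counted on some computed cases of the class; for further cases it may hold less often.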